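`COC(=O)[C:3]1=[C:6](c2ccc(C#N)cc2)[CH2:9][O:2][C:7](=O)[CH2:5]1`

Two bonds have to break, and both are ring bonds of the reactant: C5-C7 and C9-O2 break. The atoms C7 and O2 stay bonded to each other and leave as one unit, which also carries the carbonyl oxygen on C7. No new bond forms between atoms that start apart. Each remaining change is a change of order on a bond already present: C5-C3 rises to a double bond, C6-C9 rises to a double bond, O2-C7 rises to a double bond, and C3-C6 drops to a single bond. With labels on the reacting atoms, the reaction is `COC(=O)[C:3]1=[C:6](c2ccc(C#N)cc2)[CH2:9][O:2][C:7](=O)[CH2:5]1>>COC(=O)[C:3]([C:6](c1ccc(C#N)cc1)=[CH2:9])=[CH2:5].O=[C:7]=[O:2]`.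

The reactant `COC(=O)C1=C(c2ccc(C#N)cc2)COC(=O)C1` is a six-membered ring with one oxygen among its ring atoms. Its labelled form is `COC(=O)[C:3]1=[C:6](c2ccc(C#N)cc2)[CH2:9][O:2][C:7](=O)[CH2:5]1`. Going round the ring, C3 is joined by the ring double bond to C6, C6 to the methylene carbon C9, C9 to the ring oxygen O2, O2 to the carbonyl carbon C7, C7 to the methylene carbon C5, and C5 back to C3. Both carbons of the ring double bond bear a group: C3 carries a methyl ester group, attached through its carbonyl carbon, and C6 carries a para-cyanophenyl group. C5 is the neighbour of the ester-bearing C3, and C9 is the neighbour of the aryl-bearing C6.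

The products are the diene `[CH2:5]=[C:3]([C:6](=[CH2:9])c1ccc(C#N)cc1)C(=O)OC` and carbon dioxide, `O=[C:7]=[O:2]`. The four-carbon chain of the diene runs C5, C3, C6, C9, with C5 and C9 as its two methylene ends. The methyl ester group stays on C3 and the para-cyanophenyl group stays on C6, so both groups stand on the inner carbons of the diene. The carbon dioxide holds C7, O2 and the former carbonyl oxygen, and neither group goes with it.

This reaction's class has a card, which rests on 38 reactions of our own computing; each is, as drawn, a retro-hetero-Diels-Alder loss of carbon dioxide from a 3,6-dihydro-2-pyranone to a diene, and has a path that joins its two ends; all of them start from a 3,6-dihydro-2-pyranone with groups at positions 4 and 5, and have an aryl or hetaryl group as their varied group; of this reaction the same holds, and the card was counted without it. The level is ωB97M-V/def2-TZVP//B3LYP-D3(BJ)/def2-SVP in the gas phase, the energies are electronic, and a barrier counts from the minimum at the reactant end of the path. From 43.0 kcal/mol to 48.5 kcal/mol run the middle eight tenths of the card's barriers; their median, 44.5 kcal/mol, is what the card estimates for this reaction. Tried on its own members, each left out in turn, the median of the others misses the calculated barrier by 1.7 kcal/mol on the mean; 71% of these estimates lie within two kcal/mol. Computed for this reaction itself, the barrier is 48.6 kcal/mol. That lies at the upper edge of the span of the card's middle eight tenths. The estimate is 4.1 kcal/mol too low; this miss is larger than the card's mean error, 1.7 kcal/mol. At the saddle point, for C5-C7 the card's middle eight tenths run from 1.70 Å to 1.78 Å; the median of all, 1.75 Å, is the estimate; the calculated length, 1.80 Å, lies 0.05 Å from it; for C9-O2 the card's middle eight tenths run from 2.17 Å to 2.25 Å; the median of all, 2.22 Å, is the estimate; the calculated length, 2.16 Å, lies 0.06 Å from it. Judged by how far the bond changes have come, the transition state is central.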